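`COc1cccc([C:4]2=[CH:7][CH2:3]O[CH2:6]2)c1`

I start with what sits on the reacting atoms. The ring has five members: C4, C7, C3, the ring oxygen and C6. C3 carries H3 and a second hydrogen. C6 carries H6 and a second hydrogen. Both of these carbons are bonded to the ring oxygen, one on each side of it. C4 carries the aryl group, a benzene ring with a methoxy group on it. C6 is bonded straight to C4, so the aryl group stands on the neighbour of C6. C3 is bonded to C7, and C7 carries one hydrogen. The double bond of this ring, as drawn, is C7-C4. I write the step down now: `COc1cccc([C:4]2=[CH:7][CH2:3]O[CH2:6]2)c1>>COc1cccc(-[c:4]2[cH:7][cH:3]o[cH:6]2)c1.[H][H]`. The step drawn here, read from left to right, is a loss of dihydrogen from a five-membered ring (a 1,4-elimination across the ring).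

Now the bookkeeping. H3-H6 forms. H3-C3 breaks. C6-H6 breaks. C3-C7 rises to a double bond. C4-C6 rises to a double bond. C7-C4 drops to a single bond. So one bond forms, two break, and three change order. The other hydrogens on C3 and C6 stay on their carbons. The aryl group stays on C4. I commit to that list.

What should one make of this from the drawing alone? The forecaster reasoned that two strong carbon-hydrogen bonds must stretch a long way. It argued that the forming H3-H6 would pay back little energy until then. The gain from the new ring was expected to arrive only late. From that the forecaster inferred a figure for the barrier. Next comes the order of the two breaking bonds. The forecaster thought that the aryl group on C4 would make the neighbouring C6-H6 more polarizable. It expected C6-H6 to run ahead of H3-C3 for that reason. Bond breaking and bond making should be matched at the saddle. The gain from the new ring should be partly paid there. The forecaster concluded that the transition state would sit midway. The path should run in one stage.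

Now I walk the path from the reactant end. I need my conventions in place: energies are given in electronic energy at B3LYP-D3(BJ)/def2-SVP in the gas phase, unless something else is named, and a barrier is counted from the minimum at the reactant end of the path. For the changing bonds, the bond orders are of Wiberg's kind, in the IAO basis. I have three bonds to watch, and I take them as a set at each stop. At my opening stop I look at how close H6 and H3 stand and how far each sits from its carbon. 28% into the stretch of the path in which the bonds change, the electronic energy at B3LYP-D3(BJ)/def2-SVP in the gas phase stands at 48.4 kcal/mol above the minimum at the reactant end of the path; H3-H6 is 1.21 Å long (bond order 0.26), H3-C3 is 1.42 Å long (0.61), C6-H6 is 1.40 Å long (0.62).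

Where is the top of the climb? The transition state lies at 38% of the stretch of the path in which the bonds change. What do the same three bonds look like at that spot? 38% into the stretch of the path in which the bonds change, the electronic energy at B3LYP-D3(BJ)/def2-SVP in the gas phase stands at 51.3 kcal/mol above the minimum at the reactant end of the path; H3-H6 is 1.06 Å long (bond order 0.42), H3-C3 is 1.52 Å long (0.45), C6-H6 is 1.50 Å long (0.47).

Now the height of that top. The calculation finds a barrier in electronic energy above the minimum at the reactant end of the path at B3LYP-D3(BJ)/def2-SVP in the gas phase that comes to 51.3 kcal/mol. Beside it stands a barrier in electronic energy above the minimum at the reactant end of the path at ωB97M-V/def2-TZVP//B3LYP-D3(BJ)/def2-SVP in the gas phase that comes to 53.9 kcal/mol. The blind forecast of 46.0 kcal/mol for the barrier in electronic energy above the minimum at the reactant end of the path at B3LYP-D3(BJ)/def2-SVP in the gas phase came out 5.3 kcal/mol too low. As to the place of the saddle on the path, the blind forecast that the transition state would be central holds: judged by how far the bond changes have come, the transition state is central.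

Do the two carbon-hydrogen bonds break one after the other, or as a pair? I take them one at a time. H3-C3 reaches half of its change at 37% of the stretch of the path in which the bonds change. For the other bond, C6-H6 reaches half of its change at 38% of that stretch. At the saddle itself, at the transition state, H3-C3 and C6-H6 are about equally far along. On the sequence, the blind forecast that C6-H6 would change before H3-C3 along the path does not hold: along the path H3-C3 and C6-H6 change together. And the forming bond? H3-H6 reaches half of its change at 42% of the stretch of the path in which the bonds change. The blind forecast that the path would run in one stage holds: along the path the bonds change in one stage.

I move on past the saddle and stop once more at the same three bonds. 97% into the stretch of the path in which the bonds change, the electronic energy at B3LYP-D3(BJ)/def2-SVP in the gas phase stands at 24.6 kcal/mol above the minimum at the reactant end of the path; H3-H6 is 0.77 Å long (bond order 0.93), H3-C3 is 2.12 Å long (0.05), C6-H6 is 2.09 Å long (0.05). At 97% of that stretch the path is not yet at its end: the energy there lies 11.9 kcal/mol above the minimum at the product end of the path. The calculation gives a reaction energy in electronic energy between the minima at the two ends of the path at B3LYP-D3(BJ)/def2-SVP in the gas phase that comes to 12.7 kcal/mol.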